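`C[N+:2](=[CH2:5])[N-:3]C(=O)C(F)(F)F.C[CH:6]=[CH2:7]>>C[N:2]1[CH2:5][C@H:6](C)[CH2:7][N:3]1C(=O)C(F)(F)F` is the methyl member, `C[N+:2](=[CH2:5])[N-:3]C(=O)C(F)(F)F.CO[CH:6]=[CH2:7]>>CO[C@@H:6]1[CH2:5][N:2](C)[N:3](C(=O)C(F)(F)F)[CH2:7]1` the methoxy member. As drawn, from left to right, either reaction is a 1,3-dipolar cycloaddition of an azomethine imine to an alkene.

Constant across both: the dipole. N2 is the cationic nitrogen, carrying a methyl group and double-bonded to the methylene carbon C5. N3 is the anionic nitrogen, bonded to N2 and bearing the trifluoroacetyl group. Also constant: the alkene's C7 is a bare terminal methylene, double-bonded to C6, and C6 carries one hydrogen and the group that varies.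

Bond changes, same for both members: C5-C6 forms and N3-C7 forms. C5-N2 drops to a single bond, and C6-C7 drops to a single bond. The formal charges on N2 and N3 are gone in the drawn product.

The one change is the group on C6. In the methyl member the alkene is propene, with a methyl carbon on C6. In the methoxy member it is methyl vinyl ether, with the methoxy oxygen on C6. Note the position: the group sits directly on a reacting atom. C6 is one end of the new C5-C6 bond.

Each product is a saturated five-membered ring with two adjacent nitrogens, a pyrazolidine. Going round the ring: N2, C5, C6, C7, N3. The methyl or methoxy group stays on C6, now a stereocentre as drawn.

Both kinds of energy are computed on one set of geometries, optimised at B3LYP-D3(BJ)/def2-SVP, with the harmonic frequencies from there; the barriers are given at B3LYP-D3(BJ)/def2-SVP, in the gas phase, all of them; gaps of 1.0 kcal/mol or less are left uncalled; both members' barriers are counted from the separated molecules; a free energy here means 298.15 K and an ideal gas at 1 atm for every molecule; from two separated molecules a barrier in free energy also counts the free motion that is lost when the two move as one at the saddle point, which the electronic energy leaves out. The methyl member comes to a barrier of 6.3 kcal/mol in electronic energy, the methoxy member to one of 10.8 kcal/mol; between the two lies a gap of 4.5 kcal/mol, the methyl member being the lower. In free energy the barrier is 21.2 kcal/mol for the methyl member and 25.5 kcal/mol for the methoxy member, a gap of 4.3 kcal/mol with the methyl member as the lower. The methyl member's barrier moves by +14.9 kcal/mol from electronic energy to free energy, the methoxy member's by +14.7 kcal/mol; with its sign, as the methoxy member's barrier less the methyl member's, the gap reads +4.5 kcal/mol and then +4.3 kcal/mol: a move of 0.2 kcal/mol. For the 105 pairs counted in this class, which 134 reactions make up, barriers move by 15.2 kcal/mol in the median, gaps by 0.5 kcal/mol, each taken without its sign; in eight of ten pairs the gap moves by 1.0 kcal/mol at most; of the 79 pairs with a called gap in electronic energy the order is the same in free energy for 72, the other way round for none and too close to call for 7; this pair is one of those counted. Turning to a further pair of the class, carry the gap over from electronic energy to free energy unchanged and allow 1.0 kcal/mol, which covers eight cases of ten; the barriers themselves move at least twice as far: 15.2 kcal/mol in the median against 0.5 kcal/mol; these numbers are on the change of the kind of energy alone, not on how true the harmonic treatment is. Worked on this pair: a move of 0.2 kcal/mol, within the allowance of 1.0 kcal/mol; the methyl member has the lower barrier in electronic energy and in free energy alike: the order holds.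

How often such an estimate holds was counted on some computed cases of the class; for further cases it may hold less often.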